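The reactant `C[C@H:3]1[O:9][CH2:7][C:8]1=[O:6]` is a four-membered ring made of C3, O9, C7 and C8. C3 carries a methyl group and a hydrogen and is bonded to the ring oxygen O9 on one side and to the carbonyl carbon C8 on the other. C7 is a methylene group that sits between O9 and C8. O6 is the carbonyl oxygen on C8 and lies outside the ring. The products are formaldehyde, `[CH2:7]=[O:9]`, built from C7 and O9, and the three-membered ring `C[C@H:3]1[C-:8]=[O+:6]1`, built from C3, C8 and O6, drawn with a positive formal charge on O6 and a negative one on C8. Reading the two sides against each other, C3-O9 breaks, C7-C8 breaks, and C3-O6 forms. The five reacting atoms form a ring of five at the transition state.

From the structures the forecaster expected a product ring of very high energy. The forecaster reasoned that the transition state should therefore look like that product and that the barrier should exceed that of an ordinary ring-opening. On the sequence, the forecaster argued that the methyl group would stabilise positive character on C3 as C3-O9 stretches, so that this bond should lengthen first. The forecaster pictured O6 swinging over to C3 in response, so that C3-O6 would close second. The forecaster thought that C7-C8 would be cleaved afterwards in a phase of its own, so that the profile should have two stages through one transition state.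

Two conventions are needed for following the path. For the energies, what follows is electronic energy at B3LYP-D3(BJ)/def2-SVP in the gas phase wherever nothing else is named, with each barrier counted from the minimum at the reactant end of the path. For the bonds, by bond order is meant the Wiberg bond order in the IAO basis, by charge the IAO charge.

The three changing bonds are the thing to watch on the reactant side of the path: at 26% of the stretch of the path in which the bonds change the electronic energy at B3LYP-D3(BJ)/def2-SVP in the gas phase is 57.1 kcal/mol above the minimum at the reactant end of the path, with C3-O6 at 2.24 Å (bond order 0.10), C7-C8 at 2.07 Å (0.67), C3-O9 at 1.75 Å (0.74). The next question is where the top of the profile lies. The calculation gives a barrier of 85.8 kcal/mol in electronic energy above the minimum at the reactant end of the path at B3LYP-D3(BJ)/def2-SVP in the gas phase. On the same geometries it gives a barrier of 87.5 kcal/mol in electronic energy above the minimum at the reactant end of the path at ωB97M-V/def2-TZVP//B3LYP-D3(BJ)/def2-SVP in the gas phase. As for the estimate, the blind forecast of 58.0 kcal/mol for the barrier in electronic energy above the minimum at the reactant end of the path at B3LYP-D3(BJ)/def2-SVP in the gas phase came out 27.8 kcal/mol too low.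

Where on the path is this maximum reached? In the calculation, the transition state comes at 63% of the stretch of the path in which the bonds change. On its position, the blind forecast that the transition state would be late holds: judged by how far the bond changes have come, the transition state is late. The comparison of the two bonds at C3 can be made at this point, where C3-O9 is further along than C3-O6 at the transition state.

Do the bonds change one after the other along the whole path? The calculation locates each change by its midpoint: C3-O9 is half changed at 44% of the stretch of the path in which the bonds change, C7-C8 is half changed at 46% of that stretch, and C3-O6 is half changed at 60% of that stretch. By these midpoints, the forecast that C7-C8 would be cleaved after C3-O6 had closed does not hold. On the sequence at C3, the blind forecast that C3-O9 would change before C3-O6 along the path has the numbers leaning in its favour: they put C3-O9 ahead, though not by enough on every measure for a firm call. On the number of phases, the forecast that the path would run in two stages does not hold: along the path the bonds change in one stage.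

What remains is the product end, where the three-membered ring and the departing formaldehyde are to be inspected: at 96% of the stretch of the path in which the bonds change the electronic energy at B3LYP-D3(BJ)/def2-SVP in the gas phase is 76.1 kcal/mol above the minimum at the reactant end of the path, with C3-O6 at 1.53 Å (bond order 0.80), C7-C8 at 2.40 Å (0.13), C3-O9 at 2.61 Å (0.02).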